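The drawn structures show what stands on the reacting atoms. In `C/[C:1](C1OCCO1)=[S+:7]\[O-:4]`, C1 carries a methyl group and a dioxolane ring, attached through the ring carbon between the two ring oxygens. C1 is doubly bonded to S7, which bears a formal positive charge, and S7 is joined to O4, which bears a formal negative charge. In `FC(F)[C:3]#[CH:5]`, C3 carries a difluoromethyl group, and C5 is the terminal carbon, with hydrogen as its only substituent.

The product is drawn as `C[C@@:1]1(C2OCCO2)[S:7][O:4][CH:5]=[C:3]1C(F)F`. C1-C3 and O4-C5 are the two new bonds, and C1-S7 drops to a single bond. The triple bond between C3 and C5 appears as a double bond on the product side. A five-membered ring of C1, S7, O4, C5 and C3 results, with the methyl group and the dioxolane ring both on C1.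

The step drawn here, read from left to right, is a 1,3-dipolar cycloaddition of a sulfine (a thiocarbonyl oxide) to an alkyne.

At the saddle point, the reacting atoms form a ring of five atoms. This saddle point and the minima on both sides were optimised at B3LYP-D3(BJ)/def2-SVP, and every other level named here is a single point on those geometries. How high is the barrier at each level? What reaction energy belongs to each? And how far does each single point stand from the level of the geometry?

Unless something else is named, an energy here is an electronic energy at B3LYP-D3(BJ)/def2-SVP in the gas phase, and a barrier is counted from the separated molecules. The starting figure for this step is a 9.6 kcal/mol barrier in electronic energy above the separated molecules at B3LYP-D3(BJ)/def2-SVP in the gas phase. The first single point, which replaces the basis set, gives a 19.7 kcal/mol barrier in electronic energy above the separated molecules at B3LYP-D3(BJ)/def2-TZVP//B3LYP-D3(BJ)/def2-SVP in the gas phase. The second single point gives an 18.9 kcal/mol barrier in electronic energy above the separated molecules at PBE0-D3(BJ)/def2-TZVP//B3LYP-D3(BJ)/def2-SVP in the gas phase. A third yields a 21.3 kcal/mol barrier in electronic energy above the separated molecules at ωB97M-V/def2-TZVP//B3LYP-D3(BJ)/def2-SVP in the gas phase. The fourth, with a basis set of its own, gives an 18.8 kcal/mol barrier in electronic energy above the separated molecules at ωB97X-D/6-311+G(d,p)//B3LYP-D3(BJ)/def2-SVP in the gas phase.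

Now the reaction energies. The series opens with a reaction energy of -69.9 kcal/mol in electronic energy between the separate, relaxed molecules of the two sides at B3LYP-D3(BJ)/def2-SVP in the gas phase. The first single point gives a reaction energy of -49.3 kcal/mol in electronic energy between the separate, relaxed molecules of the two sides at B3LYP-D3(BJ)/def2-TZVP//B3LYP-D3(BJ)/def2-SVP in the gas phase, and the second gives a reaction energy of -57.8 kcal/mol in electronic energy between the separate, relaxed molecules of the two sides at PBE0-D3(BJ)/def2-TZVP//B3LYP-D3(BJ)/def2-SVP in the gas phase. Next come a reaction energy of -57.0 kcal/mol in electronic energy between the separate, relaxed molecules of the two sides at ωB97M-V/def2-TZVP//B3LYP-D3(BJ)/def2-SVP in the gas phase and a reaction energy of -64.2 kcal/mol in electronic energy between the separate, relaxed molecules of the two sides at ωB97X-D/6-311+G(d,p)//B3LYP-D3(BJ)/def2-SVP in the gas phase.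

What remains is the distance of each single point from the starting barrier, taken in the same sequence. Going from B3LYP-D3(BJ)/def2-SVP to B3LYP-D3(BJ)/def2-TZVP//B3LYP-D3(BJ)/def2-SVP, in electronic energy in the gas phase, raises the barrier, counted from the separated molecules, by 10.1 kcal/mol. Next, going from B3LYP-D3(BJ)/def2-SVP to PBE0-D3(BJ)/def2-TZVP//B3LYP-D3(BJ)/def2-SVP, in electronic energy in the gas phase, raises the barrier, counted from the separated molecules, by 9.3 kcal/mol. Then, going from B3LYP-D3(BJ)/def2-SVP to ωB97M-V/def2-TZVP//B3LYP-D3(BJ)/def2-SVP, in electronic energy in the gas phase, raises the barrier, counted from the separated molecules, by 11.7 kcal/mol. Finally, going from B3LYP-D3(BJ)/def2-SVP to ωB97X-D/6-311+G(d,p)//B3LYP-D3(BJ)/def2-SVP, in electronic energy in the gas phase, raises the barrier, counted from the separated molecules, by 9.2 kcal/mol.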